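`O=[C:6]1[CH2:3]/[C:4](=C\c2ccccn2)[O:8]1`

C3-C6 breaks, O8-C4 breaks, C3-C4 rises to a double bond and C6-O8 rises to a double bond in `O=[C:6]1[CH2:3]/[C:4](=C\c2ccccn2)[O:8]1>>O=[C:6]=[O:8].C(c1ccccn1)=[C:4]=[CH2:3]`. As drawn, from left to right, this step is a loss of carbon dioxide from a 4-alkylidene beta-lactone to an allene. The reactant `O=[C:6]1[CH2:3]/[C:4](=C\c2ccccn2)[O:8]1` is built around a four-membered ring of three carbons and one oxygen, joined in the sequence C6, C3, C4, O8 and back to C6. C6 is the carbonyl carbon of the lactone: it carries an exocyclic oxygen by a double bond and is bonded to C3 and to the ring oxygen O8. C3 is a methylene group between C6 and C4 and bears no group beyond its two hydrogens. C4 is bonded to C3 and O8 and carries an exocyclic carbon-carbon double bond. The outer end of that double bond is a methine carbon, which bears one hydrogen and a pyridine ring, attached through the ring carbon next to the pyridine nitrogen. The pyridine ring carries no further group. The two breaking bonds share no atom, so the four-membered ring divides into two fragments of two ring atoms each. One fragment leaves as carbon dioxide `O=[C:6]=[O:8]`, in which C6 bears two double bonds to oxygen. The other is the allene `[CH2:3]=[C:4]=Cc1ccccn1`, in which C4 bears two double bonds, one to the terminal methylene C3 and one to the methine carbon that holds the pyridine ring. Barriers from the reactant at its lowest located minimum, in electronic energy, in the gas phase, on geometries optimised at B3LYP-D3(BJ)/def2-SVP. 56.0 kcal/mol at M06-2X/def2-TZVP, 54.6 kcal/mol at ωB97M-V/def2-TZVP: this step's barrier moves by -1.4 kcal/mol between the two. The 39 steps of its class computed alike show -1.1 kcal/mol in the median for that change, eight of ten between -1.4 kcal/mol and -0.8 kcal/mol: this step lies at the lower edge of that span. A next step of this class computed alike: its barrier at M06-2X/def2-TZVP plus the class's median, give or take 0.3 kcal/mol, is what to expect at ωB97M-V/def2-TZVP: it held in eight of ten or more of these steps. This step's own sum, 54.9 kcal/mol, misses its barrier at ωB97M-V/def2-TZVP by 0.3 kcal/mol: within the allowance; without the median added the miss is 1.4 kcal/mol; this step is itself among the 39 steps counted.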